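`[H]/N=C(/[N:1]=[CH2:6])[NH:2]N`

Student: How far does the barrier of this hydrogen shift move when the same path is evaluated at other levels of theory?

Tutor: Begin with the bonds. N2-H2 breaks and N1-H2 forms, so the hydrogen H2 leaves one nitrogen and arrives at another. The whole change is `[H]/N=C(/[N:1]=[CH2:6])[NH:2]N>>[H]/N=C(/[NH:1][CH2-:6])[N:2]=[NH2+]`. In the reactant `[H]/N=C(/[N:1]=[CH2:6])[NH:2]N`, N2 carries H2 and an amino group, while N1 is doubly bonded to the methylene carbon C6. Both nitrogens are attached to the same central carbon, the one that also bears the imine group. In the product `[H]/N=C(/[NH:1][CH2-:6])[N:2]=[NH2+]`, N1 holds the former H2, C6 is drawn with a negative formal charge, and the nitrogen next to N2 is drawn with a positive one. C6-N1 drops to a single bond in the drawing, and the bond from N2 to the nitrogen next to it rises to a double bond. At the saddle point the reacting atoms form a ring of four atoms.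

Two questions are open. How high is the climb to that saddle point? And how does the number change when the level changes?

A word on convention before any energy: what follows is electronic energy at B3LYP-D3(BJ)/def2-SVP in the gas phase wherever nothing else is named, with each barrier counted from the minimum at the reactant end of the path. The saddle point and the minima on both sides were optimised at that level, and every other level is a single point on those structures.

For the barriers, on the geometries optimised at B3LYP-D3(BJ)/def2-SVP, the saddle point's and those of the minima on both sides, the barrier in electronic energy above the minimum at the reactant end of the path in the gas phase comes to 43.0 kcal/mol at B3LYP-D3(BJ)/def2-SVP, 42.9 kcal/mol at B3LYP/def2-SVP, 46.5 kcal/mol at M06-2X/def2-TZVP and 47.2 kcal/mol at ωB97M-V/def2-TZVP.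

The reaction energies come next, in the same order of levels. The geometry's own level yields a 26.0 kcal/mol reaction energy in electronic energy between the minima at the two ends of the path at B3LYP-D3(BJ)/def2-SVP in the gas phase. Leaving out the dispersion term, one obtains a 26.2 kcal/mol reaction energy in electronic energy between the minima at the two ends of the path at B3LYP/def2-SVP//B3LYP-D3(BJ)/def2-SVP in the gas phase. Then comes a 29.0 kcal/mol reaction energy in electronic energy between the minima at the two ends of the path at M06-2X/def2-TZVP//B3LYP-D3(BJ)/def2-SVP in the gas phase. The fourth value is a 31.3 kcal/mol reaction energy in electronic energy between the minima at the two ends of the path at ωB97M-V/def2-TZVP//B3LYP-D3(BJ)/def2-SVP in the gas phase.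

Now the shifts of the barrier against the geometry's own level. As for dispersion, at B3LYP-D3(BJ)/def2-SVP, in electronic energy, the D3(BJ) dispersion term moves the barrier, counted from the minimum at the reactant end of the path, by 0.1 kcal/mol, which counts as about the same. Going from B3LYP-D3(BJ)/def2-SVP to M06-2X/def2-TZVP//B3LYP-D3(BJ)/def2-SVP, in electronic energy in the gas phase, raises the barrier, counted from the minimum at the reactant end of the path, by 3.4 kcal/mol. Going from B3LYP-D3(BJ)/def2-SVP to ωB97M-V/def2-TZVP//B3LYP-D3(BJ)/def2-SVP, in electronic energy in the gas phase, raises the barrier, counted from the minimum at the reactant end of the path, by 4.2 kcal/mol.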